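The reaction as drawn is `[CH3:7][OH:9].Fc1ccccc1[N:2]=[CH2:8]>>[CH2:7]=[O:9].Fc1ccccc1[NH:2][CH3:8]`, and its counterpart differs in one group alone, with `[CH2:8]=[N:2]C(C)C` as the partner of `[CH3:7][OH:9]` in place of `[CH2:8]=[N:2]c1ccccc1F`. The group that varies, 2-fluorophenyl in one member and isopropyl in the other, stands on N2, an atom that gains a bond to hydrogen. Its neighbour C8 is the other end of the carbon-nitrogen double bond. On the alcohol, C7 carries H7 and O9 carries H9. H7-C8 and H9-N2 form, H7-C7 and O9-H9 break, C7-O9 rises to a double bond, and C8-N2 drops to a single bond.

The forecaster judged the passage of H7 to C8 as a hydride to be the demanding part. It reasoned that a group drawing electron density out of the imine should ease that transfer. The forecaster expected the 2-fluorophenyl ring to do this by delocalization and by the inductive pull of its fluorine. It expected the isopropyl group to donate electron density and to leave the charge on N2 localized. Conjugation of the ring with the double bond was expected to cost a little, and the forecaster judged that this cost would be outweighed. The forecaster expected the 2-fluorophenyl member to have the lower barrier, and it guessed a size for the gap.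

The level is ωB97M-V/def2-TZVP//B3LYP-D3(BJ)/def2-SVP in the gas phase and the energies are given in electronic energy, unless something else is named; a barrier is counted from the separated molecules. On the order of the two members, the blind forecast that the 2-fluorophenyl member would have the lower barrier holds: the barrier in electronic energy above the separated molecules at ωB97M-V/def2-TZVP//B3LYP-D3(BJ)/def2-SVP in the gas phase for the isopropyl member, 30.1 kcal/mol, is higher than that for the 2-fluorophenyl member, 28.1 kcal/mol. The blind forecast of 3.0 kcal/mol for the gap by which the 2-fluorophenyl member would lie below the other, both barriers taken in electronic energy above the separated molecules at ωB97M-V/def2-TZVP//B3LYP-D3(BJ)/def2-SVP in the gas phase, came out 1.0 kcal/mol too large, which counts as a hit. The barrier in electronic energy above the separated molecules at ωB97M-V/def2-TZVP//B3LYP-D3(BJ)/def2-SVP in the gas phase of the isopropyl member lies 2.0 kcal/mol above that of the 2-fluorophenyl member.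

For the saddle points themselves, bond orders are Wiberg bond orders in the IAO basis, at B3LYP-D3(BJ)/def2-SVP. The transition state is central in both members. The varied group stands on N2, and the bond to read there is H9-N2. At the transition state of the 2-fluorophenyl member, H7-C8 is less advanced than H9-N2, and at the transition state of the isopropyl member, H9-N2 is further along than H7-C8. The other bond of the moving H9 is O9-H9: O9-H9 and H9-N2 are about equally far along at the transition state of the 2-fluorophenyl member, and at the transition state of the isopropyl member, O9-H9 and H9-N2 are about equally far along. Then come the two bonds of H7. H7-C7 and H7-C8 are about equally far along at the transition state of the 2-fluorophenyl member, and at the transition state of the isopropyl member, H7-C7 and H7-C8 are about equally far along. Between the two breaking bonds, at the transition state of the 2-fluorophenyl member, H7-C7 is less advanced than O9-H9, and at the transition state of the isopropyl member, H7-C7 is less advanced than O9-H9.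

Set side by side, the two members are about the same in the mean share of their change in bond order that the four forming and breaking bonds have made, the share of its change in bond order that H7-C8 has made, the share of its change in bond order that H9-N2 has made, the share of its change in bond order that H7-C7 has made, the share of its change in bond order that O9-H9 has made and the synchronicity, all at the transition state. For the products, the reaction energy in electronic energy between the separate, relaxed molecules of the two sides at ωB97M-V/def2-TZVP//B3LYP-D3(BJ)/def2-SVP in the gas phase for the isopropyl member, -2.0 kcal/mol, is higher than that for the 2-fluorophenyl member, -8.5 kcal/mol. Where the geometries themselves were optimised, the barrier in electronic energy above the separated molecules at B3LYP-D3(BJ)/def2-SVP in the gas phase for the 2-fluorophenyl member, 16.8 kcal/mol, is lower than that for the isopropyl member, 18.3 kcal/mol.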